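Look at the drawing with me, and begin with what sits on and next to the reacting atoms: `O=[C:6]=[C:1](F)F.COc1ccccc1C[C:8]#[CH:3]>>COc1ccccc1C[C:8]1=[CH:3][C:6](=O)[C:1]1(F)F`. The step drawn here, read from left to right, is a [2+2] cycloaddition of a ketene with an alkyne to a cyclobutenone. What stands on the left? You have two molecules. One is difluoroketene: C1 carries two fluorine atoms and is double-bonded to C6, and C6 is double-bonded to the oxygen atom. The other is an alkyne with a hydrogen atom on its end carbon, C3. Its inner carbon, C8, carries a methylene group, and that methylene group links C8 to a benzene ring. The neighbouring carbon of that benzene ring bears a methoxy group. What stands on the right? You have one molecule with a four-membered ring. Its ring atoms are C1, C6, C3 and C8, in that order. Which bonds are new? You can count two. C1-C8 forms, joining the carbon with the two fluorine atoms to the alkyne carbon with the methylene group. C6-C3 forms, joining the central carbon of the ketene to the alkyne carbon with the hydrogen atom. Which bonds are gone? The drawing has no bond that breaks outright, but you can see two bonds of reduced order. C1-C6 drops to a single bond. C3-C8, a triple bond on the left, stands as a double bond in the ring on the right.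

By reaction energy is meant the difference between the separate, relaxed molecules of the two sides; the energies are electronic, in the gas phase; one set of geometries, optimised at B3LYP-D3(BJ)/def2-SVP, serves both levels. The reaction energy of this step is -73.0 kcal/mol at M06-2X/def2-TZVP, -76.5 kcal/mol at ωB97M-V/def2-TZVP: a shift of -3.5 kcal/mol. Over 108 counted steps of this class, the same change of level shifts the reaction energy by -3.8 kcal/mol in the median, by -4.7 kcal/mol to -2.8 kcal/mol in eight of ten; this step is among those counted and lies inside that span. Given a further step of the class, its reaction energy at M06-2X/def2-TZVP less 3.8 kcal/mol stands for the one at ωB97M-V/def2-TZVP, usually to within 1.0 kcal/mol, as far as that span reaches from the median; the margin tells how well the one level can stand in for the other in this class, not how accurate either is. Worked on this step, -73.0 kcal/mol less 3.8 kcal/mol makes -76.8 kcal/mol; the calculation at ωB97M-V/def2-TZVP has -76.5 kcal/mol, a gap of 0.3 kcal/mol, inside the margin; taken over unchanged, the value at M06-2X/def2-TZVP would lie 3.5 kcal/mol from the one at ωB97M-V/def2-TZVP.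

How often such an estimate holds was counted on some computed cases of the class; for further cases it may hold less often.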